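Problem: for the rearrangement `CC[C@@H](O)[CH2:5][C:9]#[N:2]>>CC[C@@H](O)[CH2:5][N+:2]#[C-:9]`, treated at B3LYP-D3(BJ)/def2-SVP in gas phase, what is the barrier, taken as electronic energy and counted from the minimum at the reactant end of the path? And how long is each forming or breaking bond at the transition state?

Solution: start from the drawing. The methylene carbon C5 carries a cyano group through C9, and N2 sits at the outer end of the triple bond. In the product the same unit is turned round, with C5 attached to N2 and C9 left as the terminal carbon. So C5-C9 breaks and C5-N2 forms, while the ethyl group and the hydroxyl group stay as drawn. The three reacting atoms make a ring of three at the saddle point.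

How does the path run? At this level the path runs in one stage. Where do the two bonds stand at the top? The calculation gives C5-N2 with a Wiberg bond order (IAO basis) of 0.47 at the transition state and C5-C9 with a Wiberg bond order (IAO basis) of 0.54. What does the product cost against the starting nitrile? This level of theory gives a reaction energy of 20.4 kcal/mol in electronic energy between the minima at the two ends of the path.

To sum up, the barrier is 64.7 kcal/mol in electronic energy, counted from the reactant, at B3LYP-D3(BJ)/def2-SVP in the gas phase. At the saddle point C5-N2 is 1.83 Å and C5-C9 is 1.79 Å.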